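Note to self, start with what hangs on the reacting atoms in `CCOC(=O)[C:7]#[N+:3][S-:1].CC(C)(C)[C:9]#[CH:4]>>CCOC(=O)[c:7]1[n:3][s:1][c:9](C(C)(C)C)[cH:4]1`: an ethyl ester group on C7, a tert-butyl group on C9, a single hydrogen on C4. As drawn, from left to right, this step is a 1,3-dipolar cycloaddition of a nitrile sulfide to an alkyne. In `CCOC(=O)[C:7]#[N+:3][S-:1]` C7 is triple-bonded to N3, which carries the formal plus charge, and N3 is bonded to S1, which carries the formal minus charge. In `[CH:4]#[C:9]C(C)(C)C` C9 and C4 share the triple bond, and the two ends differ: C4 is the terminal carbon, C9 the substituted one. Two bonds form. C7-C4 forms between the carbon end of the nitrile sulfide and the terminal alkyne carbon. S1-C9 forms between its sulfur end and the substituted alkyne carbon. The product `CCOC(=O)[c:7]1[cH:4][c:9](C(C)(C)C)[s:1][n:3]1` is a neutral five-membered ring of C7, N3, S1, C9 and C4. C7-N3 and C4-C9, triple bonds in the reactants, are ring bonds there. The ring carbons bearing the ester group and the tert-butyl group have C4 between them. Barriers are told in electronic energy, at B3LYP-D3(BJ)/def2-SVP; no structure was relaxed in a solvent model: each such model acts on the gas-phase geometries as they are; every barrier is taken from the separated molecules. In the gas phase this step's barrier is 2.5 kcal/mol; in a conductor-like polarizable continuum model of toluene it is 3.5 kcal/mol, a shift of +1.0 kcal/mol with the change of medium. Among the steps counted for the class, 413 in all, eight of ten shifts lie from +1.0 kcal/mol to +2.0 kcal/mol, around a median of +1.3 kcal/mol; this step, itself counted, lies at the lower edge of that span. With a further step of the class in view, the estimate of the barrier in the conductor-like model of toluene is the value in the gas phase plus 1.3 kcal/mol, the margin being 0.7 kcal/mol (so far does the span reach from its median); the margin tells how well the one medium's barrier can stand in for the other's, nothing on the continuum model's accuracy; at 0.7 kcal/mol the margin is over half of the median's 1.3 kcal/mol: the rule says which way the barrier shifts rather than how far. Taking this step as the case, 2.5 kcal/mol plus 1.3 kcal/mol is 3.8 kcal/mol; the barrier computed in the conductor-like model of toluene is 3.5 kcal/mol, and that leaves 0.3 kcal/mol, inside the margin; the barrier in the gas phase, left as it is, lies 1.0 kcal/mol from the value computed in the conductor-like model of toluene.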